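Question: for the addition of `[N-]=[N+]=Nc1ccc(F)cc1` to `CC1=CC1`, follow the reaction along its path and say where the transition state lies, how the two new bonds stand there, and how high the barrier is.

Answer. Begin at the reactant end, where all bonds are as drawn. The labelled reaction is `Fc1ccc([N:9]=[N+:8]=[N-:2])cc1.C[C:3]1=[CH:1]C1>>C[C@@:3]12C[C@@H:1]1[N:9](c1ccc(F)cc1)[N:8]=[N:2]2`. In the azide, N9 carries the fluorophenyl ring and is joined to the central N8, which bears the formal positive charge; N8 is joined in turn to the terminal N2, which bears the formal negative charge. In the other partner, C3 and C1 are the two doubly bonded carbons of a three-membered ring; C3 carries the methyl group and C1 carries a hydrogen. The product keeps the three-membered ring and has a new five-membered ring built on its C1-C3 edge. To get there, N9-C1 forms and N2-C3 forms. C1-C3 drops to a single bond, and N9-N8 drops to a single bond. The five reacting atoms N9, N8, N2, C3 and C1 form a ring of five at the transition state.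

Three things are open. Does the path have one stage or several? Where on it does the transition state lie? How do the two new bonds compare there?

Two conventions are needed to go on. In what follows, by bond order is meant the Wiberg bond order in the IAO basis. Also, energies are given in electronic energy at B3LYP-D3(BJ)/def2-SVP in the gas phase, unless something else is named, and a barrier is counted from the complex of the two partners.

On the first question, the calculation finds that the path runs in one stage.

Now walk up to the top of the profile and look at the two gaps between nitrogen and carbon, one at the hydrogen-bearing C1 and one at the methyl-bearing C3. In the computed path, at 31% of the stretch of the path in which the bonds change the electronic energy at B3LYP-D3(BJ)/def2-SVP in the gas phase is 15.4 kcal/mol above the complex of the two partners, with N9-C1 at 2.26 Å (bond order 0.24), N2-C3 at 2.23 Å (0.27). This is the saddle point itself: the transition state comes at 31% of the stretch of the path in which the bonds change. As to its character, judged by how far the bond changes have come, the transition state is early. As to the two new bonds, at the transition state, N2-C3 and N9-C1 are about equally far along.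

The next thing to look at lies on the product side of the top. How close have the nitrogen atoms come to their carbons there, and where does the energy stand with respect to the complex? On that side, at 75% of the stretch of the path in which the bonds change the electronic energy at B3LYP-D3(BJ)/def2-SVP in the gas phase is 10.7 kcal/mol below the complex of the two partners, with N9-C1 at 1.81 Å (bond order 0.75), N2-C3 at 1.70 Å (0.82).

What remains is the height of the barrier. The geometry's own level yields a barrier in electronic energy above the complex of the two partners at B3LYP-D3(BJ)/def2-SVP in the gas phase that comes to 15.4 kcal/mol. Single-point energies on the same geometries give a barrier in electronic energy above the complex of the two partners at ωB97M-V/def2-TZVP//B3LYP-D3(BJ)/def2-SVP in the gas phase that comes to 19.2 kcal/mol.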